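`C[Si](C)(C)[C:8](=[CH2:4])[CH2:5][Se@@:7](C)=[O:9]>>C[Si](C)(C)[C:8]([CH2:4][O:9][Se:7]C)=[CH2:5]`

`C[Se@@:7]([CH2:5][C:8](c1ncco1)=[CH2:4])=[O:9]>>C[Se:7][O:9][CH2:4][C:8](c1ncco1)=[CH2:5]`

As drawn, from left to right, either reaction is a [2,3]-sigmatropic rearrangement of an allylic sulfoxide or selenoxide (the Mislow-Evans type).

The trimethylsilyl member and the oxazol-2-yl member share one allylic selenoxide core: C4 is a terminal methylene joined by a double bond to C8, C8 is joined to the methylene C5, and C5 is bonded to Se7, which carries a methyl group and the doubly bonded oxygen O9. The same changes take place in both. The bond C4-O9 forms and the bond C5-Se7 breaks. C8-C5 rises to a double bond, while C4-C8 and Se7-O9 each drop to a single bond. The reacting atoms C4, C8, C5, Se7 and O9 form a ring of five atoms at the transition state. The one group that differs sits on C8. In the trimethylsilyl member it is a silicon atom bearing three methyl groups, bonded to C8 through that silicon. In the oxazol-2-yl member it is a five-membered ring containing nitrogen and oxygen, bonded to C8 through the ring carbon between those two atoms. C8 keeps its three neighbours and stands next to C4, where a bond forms, and next to C5, where a bond breaks. Each product has the group still on C8, now doubly bonded to the methylene C5, with C4 bonded to O9 and O9 bonded to Se7, which keeps its methyl group.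

The geometries come from the gas phase for both media; for either member a barrier is the height above the reactant at its lowest located minimum; the kind of energy and the level stay the same throughout: electronic energy, at B3LYP-D3(BJ)/def2-SVP; two barriers that lie 1.0 kcal/mol or less apart count as too close to call. For the trimethylsilyl member the barrier in the gas phase is 13.0 kcal/mol, for the oxazol-2-yl member it is 9.2 kcal/mol; the gap is 3.8 kcal/mol, and the lower barrier is the oxazol-2-yl member's. The trimethylsilyl member comes to a barrier of 13.8 kcal/mol in a conductor-like polarizable continuum model of toluene, the oxazol-2-yl member to one of 10.3 kcal/mol: the oxazol-2-yl member has the lower one, by 3.5 kcal/mol. Set against the gas phase, the conductor-like model of toluene moves the trimethylsilyl member's barrier by +0.8 kcal/mol and the oxazol-2-yl member's by +1.1 kcal/mol; the oxazol-2-yl member's barrier less the trimethylsilyl member's makes a gap of -3.8 kcal/mol before the change and of -3.5 kcal/mol after, a move of 0.3 kcal/mol. Taking the counted pairs of the class together, 156 pairs of 125 reactions, 1.5 kcal/mol is the median size of a barrier's move and 0.2 kcal/mol that of a gap's; eight of ten gaps move by 0.6 kcal/mol or less; 86 of the pairs have a gap that is called in the gas phase: in the conductor-like model of toluene the order is kept in 77 of these, turned round in none and too close to call in 9; this pair is among those counted. Turning to a further pair of the class, the gap in the conductor-like model of toluene is usually found within 0.6 kcal/mol of the gap in the gas phase; the barriers themselves move at least twice as far: 1.5 kcal/mol in the median against 0.2 kcal/mol; what is counted is how the change of medium carries through a pair, not the error of the continuum model. Here the gap moves by 0.3 kcal/mol and so lies within the 0.6 kcal/mol that eight of ten keep; the pair's order holds: the oxazol-2-yl member has the lower barrier in the gas phase and in the conductor-like model of toluene.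

How often such an estimate holds was counted on some computed cases of the class; for further cases it may hold less often.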